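Bonds to track, with the reaction as drawn: `O=[C:3]=[CH:6]Br.CCO[CH:7]=[CH2:5]>>CCO[C@H:7]1[C:3](=O)[C@@H:6](Br)[CH2:5]1`. C6-C5 forms and C3-C7 forms. C6-C3 drops to a single bond, and C7-C5 drops to a single bond. So two bonds form and none breaks outright: the other two stay in place as single bonds.

Now the partners, one at a time. The ketene `O=[C:3]=[CH:6]Br` is a short chain: oxygen, C3, C6. C3 carries a double bond to the oxygen and another to C6, and C6 carries the bromine and one hydrogen. The vinyl ether `[CH2:5]=[CH:7]OCC` has its double bond between C7 and C5. C7 bears the ethoxy group through its oxygen, plus one hydrogen; C5 is the methylene end.

Note the pairing in the labels: C3 pairs with C7 and C6 pairs with C5. So the middle carbon of the ketene meets the carbon with the ether oxygen, and the carbon with the bromine meets the methylene end.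

The product `CCO[C@@H:7]1[CH2:5][C@H:6](Br)[C:3]1=O` holds a four-membered ring of carbon atoms, a cyclobutanone. Going round it: C3 to C7, C7 to C5, C5 to C6, C6 back to C3. C3 is now the ring ketone carbon, its double bond to oxygen unchanged as drawn. The ethoxy group and the bromine therefore stand on the two ring carbons next to the ketone, C7 and C6, and C5 is the methylene across the ring from C3.

Bond count as a check: C3 ends with single bonds to C6 and C7 and its double bond to oxygen; C5 ends with two hydrogens and single bonds to C6 and C7. Each carbon has four bonds on both sides of the arrow. Every atom of both partners stays in the product, the bromine on C6 and the ethoxy group on C7. C6 and C7 are drawn as stereocentres in the product.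

What the structures leave open is the barrier of this one step.

Energies are electronic, at B3LYP-D3(BJ)/def2-SVP; the barrier is counted from the complex of the two partners; each number in a solvent rests on single points at the gas-phase geometries and is set against the gas phase; 0.5 kcal/mol or less counts as about the same. For this step the calculation gives a barrier of 26.8 kcal/mol in the gas phase. For acetonitrile, the conductor-like model lowers the barrier by 4.7 kcal/mol; SMD lowers it by 5.4 kcal/mol. For toluene, the conductor-like model lowers the barrier by 2.4 kcal/mol; SMD lowers it by 2.7 kcal/mol. In the conductor-like model the barrier comes out 2.3 kcal/mol lower in acetonitrile than in toluene. Charges are IAO charges. The labelled atoms are C3 and C6 of the ketene and C5 and C7 of the vinyl ether; C6-C5 and C3-C7 form at them, and C6-C3 and C7-C5 each drop to a single bond. Signs aside, the labelled atoms bear 0.42 e less charge at the transition state than at the reactant end of the path. Take 100 steps computed alike whose labelled atoms bear over 0.10 e less charge, signs aside, at the transition state: acetonitrile in the conductor-like model lowers the barrier in 31 of them, leaves it about the same in 36 and raises it in 33; this step is among the 31 with the lower barrier; in SMD acetonitrile lowers this step's barrier.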